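In the anion `[O:6]=[C:2]([CH2:3]c1ccoc1)[N-:5][Cl:8]`, a furan ring carries the methylene carbon C3, and C3 is bonded to the carbonyl carbon C2. C2 holds the oxygen O6 and the nitrogen N5, and N5 bears the formal negative charge and the chlorine Cl8. The whole change as drawn is `c1cc([CH2:3][C:2](=[O:6])[N-:5][Cl:8])co1>>c1cc([CH2:3][N:5]=[C:2]=[O:6])co1.[Cl-:8]`. On the right, C3 is bonded to N5, C2 stands between N5 and O6, and the chloride ion is on its own. As drawn, from left to right, this step is a Hofmann rearrangement of an N-haloamide anion to an isocyanate and a halide ion. One bond forms and two break: C3-N5 forms, while C3-C2 and N5-Cl8 break. C2-N5 rises to a double bond.

A step that moves a carbon from C2 to N5 and sheds chloride has one saddle point to cross. How high is it? That height can be quoted in several kinds of energy, so which number is meant by the barrier, and how do the numbers stand beside each other? And where does the step end, measured from its start?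

Some ground rules come before any number. The level is ωB97M-V/def2-TZVP//B3LYP-D3(BJ)/ma-def2-SVP (with p functions on hydrogen) in a conductor-like polarizable continuum model of water and the energies are given in electronic energy, unless something else is named; a barrier is counted from the reactant at its lowest located minimum; the geometries were optimised in that medium too. On that footing, the step has a 21.7 kcal/mol barrier at ωB97M-V/def2-TZVP//B3LYP-D3(BJ)/ma-def2-SVP (with p functions on hydrogen) in a conductor-like polarizable continuum model of water, in electronic energy, above the reactant at its lowest located minimum.

Now the vibrations come in, one layer at a time. With the zero-point term included, the same saddle point carries a 19.9 kcal/mol barrier at ωB97M-V/def2-TZVP//B3LYP-D3(BJ)/ma-def2-SVP (with p functions on hydrogen) in a conductor-like polarizable continuum model of water, in electronic energy with zero-point energy, above the reactant at its lowest located minimum. Taking enthalpy, the step shows a 20.2 kcal/mol barrier at ωB97M-V/def2-TZVP//B3LYP-D3(BJ)/ma-def2-SVP (with p functions on hydrogen) in a conductor-like polarizable continuum model of water, in enthalpy, above the reactant at its lowest located minimum. Free energy is the next layer, and it gives a 19.5 kcal/mol barrier at ωB97M-V/def2-TZVP//B3LYP-D3(BJ)/ma-def2-SVP (with p functions on hydrogen) in a conductor-like polarizable continuum model of water, in free energy (harmonic, 1 atm), above the reactant at its lowest located minimum. With the low modes handled after Grimme, the step has a 19.5 kcal/mol barrier at ωB97M-V/def2-TZVP//B3LYP-D3(BJ)/ma-def2-SVP (with p functions on hydrogen) in a conductor-like polarizable continuum model of water, in free energy (low modes after Grimme, 1 atm), above the reactant at its lowest located minimum.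

The standard state of a dissolved species is the reference concentration or pressure to which its free energy is referred. Changing that reference, the same treatment gives a 19.5 kcal/mol barrier at ωB97M-V/def2-TZVP//B3LYP-D3(BJ)/ma-def2-SVP (with p functions on hydrogen) in a conductor-like polarizable continuum model of water, in free energy (low modes after Grimme, 1 M), above the reactant at its lowest located minimum.

That leaves the far end of the path. The step has a reaction energy of -36.8 kcal/mol at ωB97M-V/def2-TZVP//B3LYP-D3(BJ)/ma-def2-SVP (with p functions on hydrogen) in a conductor-like polarizable continuum model of water, in electronic energy, between the minima at the two ends of the path. The step shows a reaction energy of -43.6 kcal/mol at B3LYP-D3(BJ)/ma-def2-SVP (with p functions on hydrogen) in a conductor-like polarizable continuum model of water, in electronic energy, between the minima at the two ends of the path.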